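Student: In `C[C:5](C)=[N:4][C:2](=O)[O:9]N>>C[C:5](C)([N:4]=[C:2]=O)[O:9]N`, how does the aminooxy group get from one carbon to the other, and what does that move cost?

Tutor: Start with what the drawing of `C[C:5](C)=[N:4][C:2](=O)[O:9]N` tells you. C5 carries two methyl groups and is doubly bonded to N4. N4 is singly bonded to C2, the carbonyl carbon, which also holds its own doubly bonded oxygen and O9. O9 in turn bears an amino group. In the product `C[C:5](C)([N:4]=[C:2]=O)[O:9]N` the same O9, still carrying its amino group, sits on C5, and C5 now has four single bonds: two to methyl groups, one to N4, one to O9. C2 is left with two double bonds, one to N4 and one to its oxygen, which makes an isocyanate group.

So the list of changes can be read off directly. C5-O9 forms. C2-O9 breaks. C5-N4 drops to a single bond, and C2-N4 rises to a double bond. The atoms involved are C5, N4, C2 and O9, and they close a ring of four atoms at the transition state.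

That leaves the open questions. How high is the barrier? Where along the path does the transition state lie? And how do the lengths of the bonds from O9 to its old and its new carbon stand at different places on the way?

Two conventions come in now, ahead of any number. For energies, barriers are counted from the minimum at the reactant end of the path; unless something else is named they are given in electronic energy, in the gas phase, at B3LYP-D3(BJ)/def2-SVP. For the bonds, by bond order is meant the Wiberg bond order in the IAO basis, by charge the IAO charge.

Now walk along the path from the reactant end and keep your eye on O9 and its two carbon neighbours. The calculation finds that 25% into the stretch of the path in which the bonds change, the electronic energy at B3LYP-D3(BJ)/def2-SVP in the gas phase stands at 23.1 kcal/mol above the minimum at the reactant end of the path; C5-O9 is 2.32 Å long (bond order 0.06), C2-O9 is 1.43 Å long (0.90).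

The next thing to ask about is the top of the profile and its place. According to the calculation, the transition state comes at 65% of the stretch of the path in which the bonds change. Regarding its character, judged by how far the bond changes have come, the transition state is central. For the height, the calculation gives a barrier in electronic energy above the minimum at the reactant end of the path at B3LYP-D3(BJ)/def2-SVP in the gas phase that comes to 37.5 kcal/mol. On the same geometries, a second treatment of the energy gives a barrier in electronic energy above the minimum at the reactant end of the path at ωB97M-V/def2-TZVP//B3LYP-D3(BJ)/def2-SVP in the gas phase that comes to 39.8 kcal/mol.

You also asked, in effect, how the bond changes are spread over the path. On that, along the path the bonds change in one stage. For the two bonds at O9 taken one by one, C5-O9 is half changed at 69% of the stretch of the path in which the bonds change, and C2-O9 is half changed at 69% of that stretch.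

Finally, look at the molecule beyond the top, again at O9 and the two distances to C5 and C2. The calculation finds that 76% into the stretch of the path in which the bonds change, the electronic energy at B3LYP-D3(BJ)/def2-SVP in the gas phase stands at 35.0 kcal/mol above the minimum at the reactant end of the path; C5-O9 is 1.75 Å long (bond order 0.60), C2-O9 is 1.76 Å long (0.42).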